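`C[Si](C)(C)O[C:5]1=[C:7](C)[CH2:8]S[CH2:9]1>>C[Si](C)(C)O[c:5]1[c:7](C)[cH:8]s[cH:9]1.[H][H]`

`C[C:7]1=[C:5](c2cccc(C#N)c2)[CH2:9]S[CH2:8]1>>C[c:7]1[c:5](-c2cccc(C#N)c2)[cH:9]s[cH:8]1.[H][H]`

One class holds both reactions shown: taken from left to right as drawn, either one is a loss of dihydrogen from a five-membered ring (a 1,4-elimination across the ring).

The trimethylsiloxy member and the 3-cyanophenyl member share one ring of four carbon atoms and one sulfur atom, with a methyl group on C7. On the left-hand side of each reaction stands a single molecule, a dihydrothiophene: C5 and C7 are joined by a double bond, and C8 and C9, the two ring carbons bonded to sulfur, are methylene carbons, C8 carrying H8 and C9 carrying H9. On the right-hand side stand two molecules, a thiophene and dihydrogen. The H9-H8 bond forms, and the H9-C9 and C8-H8 bonds break. In the ring, C9-C5 and C7-C8 each rise to a double bond, and C5-C7 drops to a single bond. The one group that is changed sits on C5 on both sides: the trimethylsiloxy member has its trimethylsiloxy group bonded there through oxygen, and the 3-cyanophenyl member has its 3-cyanophenyl group bonded there through a ring carbon. C5 is itself an atom whose ring bonds change, and it is bonded to C9, whose bond to H9 breaks. C7 separates C5 from C8.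

Right-hand side less left-hand side, taken between the separate, relaxed molecules of the two sides: that is either member's reaction energy; the four numbers rest on the structures optimised at B3LYP-D3(BJ)/def2-SVP, on which the harmonic frequencies are computed at the same level; only the kind of energy changes; level and medium stay B3LYP-D3(BJ)/def2-SVP and the gas phase; two reaction energies within 1.0 kcal/mol of each other are too close to call; otherwise the more negative one is named as the lower; the zero-point-corrected energy of a molecule is its electronic energy together with what its harmonic vibrations hold at absolute zero.

The trimethylsiloxy member's reaction energy in electronic energy amounts to 17.6 kcal/mol, the 3-cyanophenyl member's to 16.0 kcal/mol; the difference comes to 1.6 kcal/mol, and the lower value belongs to the 3-cyanophenyl member.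

In the zero-point-corrected energy, 9.6 kcal/mol is computed as the reaction energy of the trimethylsiloxy member, 8.2 kcal/mol as that of the 3-cyanophenyl member; the difference comes to 1.4 kcal/mol, and the lower value belongs to the 3-cyanophenyl member.

The difference, the 3-cyanophenyl member's reaction energy less the trimethylsiloxy member's, is itself a reaction energy: that of a formal exchange, the 3-cyanophenyl member's reaction run forwards and the trimethylsiloxy member's run backwards.

The step from electronic energy to the zero-point-corrected energy changes the reaction energy of the trimethylsiloxy member by -8.0 kcal/mol and that of the 3-cyanophenyl member by -7.8 kcal/mol; the difference was -1.6 kcal/mol and becomes -1.4 kcal/mol: a change of 0.2 kcal/mol.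

For this class the count runs over 247 pairs, which draw on 215 reactions: this change of the kind of energy shifts a reaction energy by 7.7 kcal/mol and the difference within a pair by 0.1 kcal/mol, median sizes; in eight pairs out of ten the difference changes by at most 0.1 kcal/mol; a lower member can be named in electronic energy in 97 pairs: in the zero-point-corrected energy the same member is lower in 89, the other in none, and the call is too close in 8; the pairs counted for the class include this pair.

If a pair is a new one of this class, the difference in the zero-point-corrected energy can be put equal to the one in electronic energy, a rule that is off by 0.1 kcal/mol or less eight times out of ten; in 89 of the 97 ranked pairs the lower member stays the same; one reaction energy alone shifts by 7.7 kcal/mol in the median, at least double the 0.1 kcal/mol of a difference; whether the harmonic treatment is right in itself, these counts do not say.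

The rule, applied to this pair, misses by 0.2 kcal/mol, outside the 0.1 kcal/mol allowed; in electronic energy as in the zero-point-corrected energy, the lower reaction energy belongs to the 3-cyanophenyl member.

How often such an estimate holds was counted on some computed cases of the class; for further cases it may hold less often.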